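At the reactant end of the path two separate molecules lie side by side: `[H]/[N:8]=[CH:2]\N` and `O=[C:6](O)[NH2:1]`. In the one, the imine nitrogen N8 carries a hydrogen and is joined by a double bond to the carbon C2, which also bears an amino group and a hydrogen. In the other, the carbonyl carbon C6 holds an oxo oxygen, a hydroxyl group and the amino nitrogen N1. The product `N[CH:2]([NH:8][C:6](=O)O)[NH2:1]` shows where these atoms end up. N1, with both of its hydrogens, now stands on C2, and the carboxyl carbon C6 now stands on N8. Written out bond by bond, C2-N1 forms, N8-C6 forms, C6-N1 breaks, and C2-N8 drops to a single bond. No hydrogen changes its place. The amino group and the carboxyl group of the second molecule are thus added across the double bond of the first, and the four atoms C2, N8, C6 and N1 are the reacting atoms. At the transition state they close a ring of four atoms.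

Several things remain open once the drawings have been read. How high is the barrier of such an exchange? Where along the stretch of bond changes does the transition state stand? Do the new bond at C6 and the old bond at C6 change together, or one after the other?

Two conventions are needed for what comes next: the bond orders are of Wiberg's kind, in the IAO basis, and what follows is electronic energy at B3LYP-D3(BJ)/def2-SVP in the gas phase wherever nothing else is named, with each barrier counted from the complex of the two partners.

The place to look in the middle of the path is the carbon C6, which there has N8 and N1 as neighbours, and the carbon C2, toward which N1 is moving. The computed path shows that at 50% of the stretch of the path in which the bonds change the electronic energy at B3LYP-D3(BJ)/def2-SVP in the gas phase is 60.1 kcal/mol above the complex of the two partners, with C2-N1 at 1.87 Å (bond order 0.53), N8-C6 at 1.56 Å (0.77), C6-N1 at 1.63 Å (0.68). As for the saddle point itself, the transition state comes at 48% of the stretch of the path in which the bonds change. The climb to it comes out as a 60.3 kcal/mol barrier in electronic energy above the complex of the two partners at B3LYP-D3(BJ)/def2-SVP in the gas phase. A single-point energy on the same geometry gives a 57.2 kcal/mol barrier in electronic energy above the complex of the two partners at ωB97M-V/def2-TZVP//B3LYP-D3(BJ)/def2-SVP in the gas phase.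

The question of sequence at C6 concerns one bond that is made there and one that is given up there. In the calculation, along the path C6-N1 lags behind N8-C6. The midpoints of the two changes locate this on the path: N8-C6 is half changed at 36% of the stretch of the path in which the bonds change, and C6-N1 is half changed at 56% of that stretch.

What remains is the product end, where the thing to check is the separation of N1 from C6 and the state of the two bonds that tie the fragments to C2 and N8. Here at 99% of the stretch of the path in which the bonds change the electronic energy at B3LYP-D3(BJ)/def2-SVP in the gas phase is 22.6 kcal/mol above the complex of the two partners, with C2-N1 at 1.46 Å (bond order 1.00), N8-C6 at 1.41 Å (1.04), C6-N1 at 2.36 Å (0.04).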